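Two bonds have to be made in `CC(=O)OC[C:8](/[CH:5]=[CH:4]/COC[CH:9]=[CH2:2])=[CH2:7]>>CC(=O)OC[C:8]1=[CH:5][C@H:4]2COC[C@H:9]2[CH2:2][CH2:7]1`: C4-C9 and C7-C2. Nothing is broken outright, yet four bonds change their order. C5-C8 rises to a double bond. C4-C5 drops to a single bond, C8-C7 drops to a single bond, and C9-C2 drops to a single bond. Read along the chain, the diene is C7, C8, C5 and C4, and its partner is the terminal double bond between C9 and C2. A tether of methylene, oxygen and methylene links C4 to C9. The ester group hangs on a methylene at C8 and takes part in none of these changes. The product carries a six-membered carbocycle fused to a five-membered ring that contains the ether oxygen. The step drawn here, read from left to right, is an intramolecular Diels-Alder reaction.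

The saddle point of this step has the cis shape. It and the minima on both sides were optimised at B3LYP-D3(BJ)/def2-SVP, the geometry's own level, and each other level here is a single point on those geometries. How high is the barrier at the geometry's own level? Which way does each other level shift it, and by how much? What does the reaction energy come to at each level? For all that comes next, barriers are counted from the reactant at its lowest located minimum; unless something else is named they are given in electronic energy, in the gas phase, at B3LYP-D3(BJ)/def2-SVP.

Start with the level that keeps the basis set of the optimisation: going from B3LYP-D3(BJ)/def2-SVP to B3LYP/def2-SVP//B3LYP-D3(BJ)/def2-SVP, in electronic energy in the gas phase, raises the barrier, counted from the reactant at its lowest located minimum, by 5.0 kcal/mol. Next comes a change of functional and of basis set at once: going from B3LYP-D3(BJ)/def2-SVP to M06-2X/def2-TZVP//B3LYP-D3(BJ)/def2-SVP, in electronic energy in the gas phase, raises the barrier, counted from the reactant at its lowest located minimum, by 4.1 kcal/mol. The third keeps that new basis set and changes the functional again: going from B3LYP-D3(BJ)/def2-SVP to ωB97M-V/def2-TZVP//B3LYP-D3(BJ)/def2-SVP, in electronic energy in the gas phase, raises the barrier, counted from the reactant at its lowest located minimum, by 5.0 kcal/mol. As for the barriers themselves, with the saddle point and the minima on both sides kept as optimised at B3LYP-D3(BJ)/def2-SVP, the barrier in electronic energy above the reactant at its lowest located minimum in the gas phase comes to 18.0 kcal/mol at B3LYP-D3(BJ)/def2-SVP, 23.0 kcal/mol at B3LYP/def2-SVP, 22.1 kcal/mol at M06-2X/def2-TZVP and 23.0 kcal/mol at ωB97M-V/def2-TZVP.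

The two ends of the step remain, the open chain on one side and the fused rings on the other. Passing from the one to the other, the step carries a reaction energy in electronic energy between the separate, relaxed molecules of the two sides at B3LYP-D3(BJ)/def2-SVP in the gas phase that comes to -38.4 kcal/mol. Next in the order of levels comes a reaction energy in electronic energy between the separate, relaxed molecules of the two sides at B3LYP/def2-SVP//B3LYP-D3(BJ)/def2-SVP in the gas phase that comes to -36.9 kcal/mol. Then comes a reaction energy in electronic energy between the separate, relaxed molecules of the two sides at M06-2X/def2-TZVP//B3LYP-D3(BJ)/def2-SVP in the gas phase that comes to -39.5 kcal/mol. The last of the four is a reaction energy in electronic energy between the separate, relaxed molecules of the two sides at ωB97M-V/def2-TZVP//B3LYP-D3(BJ)/def2-SVP in the gas phase that comes to -41.9 kcal/mol.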